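Bonds to make and break, read straight off the drawing: `CC[C:2]#[N+:3][CH2-:7].C=CC[CH:9]=[CH2:4]>>C=CC[C@@H:9]1[C:2](CC)=[N:3][CH2:7][CH2:4]1`. As drawn, from left to right, this step is a 1,3-dipolar cycloaddition of a nitrile ylide to an alkene. Two bonds form, C2-C9 and C7-C4, and no bond breaks. The ylide has an ethyl group on C2 and a triple bond from C2 to N3, which bears the formal positive charge. N3 is singly bonded to C7, a methylene carbon with the formal negative charge. The other molecule is a five-carbon diene, two terminal double bonds linked through one methylene, and the double bond that reacts is the one between C9 and C4. C4 is the terminal methylene carbon of that double bond, while C9 has one hydrogen and an allyl group. C9-C4 drops to a single bond. The product is a neutral five-membered ring running C9, C2, N3, C7, C4, with no formal charges. Its one ring double bond lies between C2 and N3, and C2 holds the ethyl group there. C9 holds the allyl group and is drawn as a stereocentre. The structures are the gas-phase ones throughout, and a solvent model is laid on them in single-point calculations; a barrier is counted from the separated molecules; every barrier here is an electronic energy at B3LYP-D3(BJ)/def2-SVP. In the gas phase this step's barrier is 2.5 kcal/mol; in a conductor-like polarizable continuum model of acetonitrile it is 4.1 kcal/mol, and the shift is +1.6 kcal/mol. Looking at all 166 counted steps of this class, a median shift of +1.8 kcal/mol is found, and a span of +0.8 kcal/mol to +2.7 kcal/mol for eight of ten; this step is one of the counted; it lies within that span. Where a further step of this class comes in, add 1.8 kcal/mol to its barrier in the gas phase to estimate the one in the conductor-like model of acetonitrile; the margin that goes with the estimate is 1.0 kcal/mol, the span's greatest distance from the median; the margin is as wide as the shift scatters in the class and says nothing of a model's accuracy; at 1.0 kcal/mol the margin is over half of the median's 1.8 kcal/mol: the rule says which way the barrier shifts rather than how far. On the present step 2.5 kcal/mol plus 1.8 kcal/mol comes out at 4.3 kcal/mol; the calculation in the conductor-like model of acetonitrile gives 4.1 kcal/mol; the two lie 0.2 kcal/mol apart, inside the margin; without the 1.8 kcal/mol of the rule the gap is 1.6 kcal/mol.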